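Two bonds have to be made in `COC(=O)[N-:1]/[N+:6](C)=[N:8]/C.c1cc([C:9]#[CH:2])co1>>COC(=O)[N:1]1[N:6](C)[N:8](C)[C:9](c2ccoc2)=[CH:2]1`, N8-C9 and N1-C2, and none is drawn as broken outright. The step drawn here, read from left to right, is a 1,3-dipolar cycloaddition of an azimine to an alkyne. The azimine `C/[N:8]=[N+:6](\C)[N-:1]C(=O)OC` is a chain of three nitrogens: N1 carries the ester group and the formal negative charge, N6 in the middle carries a methyl group and the formal positive charge, and N8 carries another methyl group and is drawn double to N6. The alkyne `[CH:2]#[C:9]c1ccoc1` has a furan ring on C9, and C2 is its terminal carbon, with one hydrogen. N8 is the end of the chain that bonds to the substituted alkyne carbon C9, and N1, the end with the ester group, bonds to the terminal carbon C2. In `COC(=O)[N:1]1[CH:2]=[C:9](c2ccoc2)[N:8](C)[N:6]1C` the atoms N1, N6, N8, C9 and C2 make up a five-membered ring. N8-N6 drops to a single bond there, and C9-C2, drawn triple in the alkyne, is drawn double in the ring. N6-N1 is drawn single on both sides, and the formal charges of N1 and N6 are gone in the drawn ring. Both methyl groups stay on their nitrogens, the ester group stays on N1, the furan ring stays on C9, and C2 keeps its hydrogen.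

Unless something else is named, an energy here is an electronic energy at B3LYP-D3(BJ)/def2-SVP in the gas phase, and a barrier is counted from the complex of the two partners. Charges are IAO charges and bond orders are Wiberg bond orders in the IAO basis. The path can now be followed through the atoms N8, C9, N1 and C2. How long are N8-C9 and N1-C2 on the climb, and where does the energy stand there? 24% into the stretch of the path in which the bonds change, the electronic energy at B3LYP-D3(BJ)/def2-SVP in the gas phase stands at 14.7 kcal/mol above the complex of the two partners; N8-C9 is 2.43 Å long (bond order 0.14), N1-C2 is 2.27 Å long (0.18). Where on the path does the transition state lie? The transition state comes at 39% of the stretch of the path in which the bonds change. Judged by how far the bond changes have come, the transition state is early. How high is the barrier? The calculation finds a barrier in electronic energy above the complex of the two partners at B3LYP-D3(BJ)/def2-SVP in the gas phase that comes to 16.9 kcal/mol. Beside it stands a barrier in electronic energy above the complex of the two partners at ωB97M-V/def2-TZVP//B3LYP-D3(BJ)/def2-SVP in the gas phase that comes to 19.7 kcal/mol. The path runs in one stage. How long are N8-C9 and N1-C2 beyond the transition state? 75% into the stretch of the path in which the bonds change, the electronic energy at B3LYP-D3(BJ)/def2-SVP in the gas phase stands at 6.2 kcal/mol below the complex of the two partners; N8-C9 is 1.84 Å long (bond order 0.74), N1-C2 is 1.60 Å long (0.87). At 75% of that stretch the path is not yet at its end: the energy there lies 39.1 kcal/mol above the minimum at the product end of the path. The step has a reaction energy in electronic energy between the minima at the two ends of the path at B3LYP-D3(BJ)/def2-SVP in the gas phase that comes to -45.3 kcal/mol.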